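`C[CH:4](C)/[N:8]=[CH:7]\[NH2:1]>>[H]/[N:1]=[CH:7]/[N:8]=[C:4](C)C.[H][H]`

The reactant side shows one molecule, an amidine: an isopropyl group on the imine nitrogen, a formyl-type carbon bearing one hydrogen, and a terminal amino group. On the product side stand a chain with two carbon-nitrogen double bonds and a molecule of dihydrogen. Two bonds break, C4-H4 and N1-H1, and one bond forms, H4-H1.

Dihydrogen and the nitrogen chain are two molecules on the product side, and where the path ends, the product molecules lie side by side in one complex.

Reactant end of the path, transition state, product end: in that order, the Wiberg orders (IAO basis, at B3LYP-D3(BJ)/def2-SVP) of the bonds that change: H4-H1 0.00, 0.56, 0.98; C4-H4 0.92, 0.25, 0.00; N1-H1 0.91, 0.34, 0.02; C4-N8 1.00, 1.48, 1.82; C7-N8 1.80, 1.39, 1.14; N1-C7 1.18, 1.56, 1.86.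

C4-H4 joins the central carbon of the isopropyl group to its only hydrogen, and H4-H1 is the bond of the dihydrogen molecule. In the calculation, of the bonds that form or break, C4-H4, which breaks, has come furthest at the transition state, 73% of its change in bond order, and H4-H1, which forms, least, 57%.

Over the bonds that form or break (H4-H1, C4-H4 and N1-H1), and not over those that only change their order, the synchronicity at the transition state comes to 0.94; at 1 all of them would have gone through the same share of their change in bond order.

In e, and once more in the order reactant end of the path, transition state, product end, the named atoms bear these IAO charges, at B3LYP-D3(BJ)/def2-SVP: H4 0.07, -0.12, -0.05; C4 0.03, 0.24, 0.22; N8 -0.37, -0.34, -0.27; C7 0.12, 0.13, 0.14; N1 -0.49, -0.47, -0.47; H1 0.26, 0.13, 0.03.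

H4 is the hydrogen on the carbon that carries the two methyl groups, and it ends in the dihydrogen molecule beside the hydrogen from the amino group. By the computed charges, the largest shift toward negative charge among the named atoms on the way to the transition state is H4's: 0.19 e.

C4 is the carbon between the two methyl groups, bonded to the imine nitrogen N8. For this carbon, the largest shift toward positive charge among the named atoms on the way to the transition state is C4's: 0.21 e.

Reactant end of the path, transition state, product end: in that order, the sum of the Wiberg orders of the changing bonds that end at one atom: H4 (H4-H1 and C4-H4): 0.92, 0.81, 0.98, the transition state's the lowest of the three; C4 (C4-H4 and C4-N8): 1.92, 1.73, 1.82, the transition state's neither the lowest nor the highest of the three by as much as 0.10.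

The reacting atoms, from the amino hydrogen round to the isopropyl hydrogen, form a ring of six atoms at the transition state, and passing through it costs a 60.1 kcal/mol barrier in electronic energy above the minimum at the reactant end of the path at ωB97M-V/def2-TZVP//B3LYP-D3(BJ)/def2-SVP in the gas phase.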